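Let us put on the board what the forecaster could see, and what not. It had the two reactants, `C[CH:8]=[O:1]` and `N[C:6]1([OH:7])C[CH2:3]1`, the product `C[CH:8]([OH:1])[CH2:3]C[C:6](N)=[O:7]`, and the bonds that change; it had no computed number at all. We can read the same drawings. In the second reactant C6 sits in a three-membered ring with C3 and carries both an amino group and the hydroxyl group O7-H7. In the aldehyde C8 is doubly bonded to O1 and bears a methyl group. Setting reactants beside product, C8-C3 forms and O1-H7 forms, while C3-C6 breaks and O7-H7 breaks. In the drawings C6-O7 rises to a double bond and C8-O1 drops to a single bond. The product is an open chain with an alcohol on one side and an amide on the other.

Now the reasoning from the drawings alone. The forecaster reasoned that the amino group on C6 would support the emerging carbon-oxygen double bond and weaken the ring bond. It thought that the small ring would be eager to open and that the aldehyde carbon would accept the released carbon readily. The forecaster argued that a product with an amide, an alcohol and no small ring should lie well below the reactants. From this it expected a transition state that looks like the reactants. The new carbon-carbon contact should then be long, and the hydrogen should sit close to its original oxygen. Against these helps the forecaster weighed the cost of bringing two molecules into an ordered ring, and it expected a middling barrier.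

The saddle point and the energies are the RGD1 data set's: electronic energies at B3LYP-D3/TZVP in the gas phase, each side as the set optimised it, each molecule on its own. The set assigned the saddle point to this reaction with a trained classifier and reports no path followed from it at a DFT level. Bond orders (Wiberg, IAO basis) and IAO charges are ours, at B3LYP-D3(BJ)/def2-SVP on the set's geometries.

We begin with the geometry of the six-membered ring of reacting atoms. For the carbon-carbon contact, the optimised structure has a C8-C3 distance of 2.32 Å at the transition state. The forecast of 2.25 Å for C8-C3 came out 0.07 Å too short, which counts as a hit. The ring bond that opens shows a C3-C6 distance of 1.99 Å. Next the hydrogen between the two oxygens: we find an O7-H7 distance of 1.04 Å and an O1-H7 distance of 1.47 Å. On the hydroxyl bond, the forecast of 1.10 Å for O7-H7 came out 0.06 Å too long, which counts as a hit.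

Lengths are one measure; the bond orders give each bond's share of its change. C3-C6 has made 59% of its change in bond order, and C8-C3 has made 36% of its change in bond order. For the two bonds to hydrogen, O7-H7 has made 28% of its change in bond order, and O1-H7 has made 27% of its change in bond order. On average the four forming and breaking bonds stand at 37% of their change in bond order. As to where that places the saddle point: the blind forecast that the transition state would be early holds: this is an early transition state.

That leaves the energies. Comparing the two sides, the calculation gives a -51.9 kcal/mol reaction energy. The way back has a 70.0 kcal/mol reverse barrier above the product. In the forward direction we have an 18.1 kcal/mol barrier above the separate reactants. And here the blind forecast of 26.0 kcal/mol for the barrier came out 7.9 kcal/mol too high.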